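Which bonds have to be made and which have to be broken, atom by atom? Read them from the labels on the reaction as drawn: `C[Si](C)(C)[N:9]=[N+:1]=[N-:7].COC[C:5]#[CH:2]>>COC[c:5]1[n:7][n:1][n:9]([Si](C)(C)C)[cH:2]1`. As drawn, from left to right, this step is a 1,3-dipolar cycloaddition of an azide to an alkyne.

Take the azide, trimethylsilyl azide, first. What do you see? A chain of three nitrogens. N9 at one end bears the trimethylsilyl group, N1 in the middle bears the formal plus charge, and N7 at the open end bears the formal minus charge and no substituent. N9-N1 and N1-N7 are both drawn as double bonds.

Now the alkyne, a small ether with a terminal triple bond. C2 and C5 are the two carbons of that triple bond. C2 bears one hydrogen. C5 bears a methoxymethyl group, a methylene linked through oxygen to a methyl.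

What has to be made? Two new bonds: N9-C2 joins the silylated nitrogen to the carbon with the hydrogen, and N7-C5 joins the open end of the azide to the carbon with the methoxymethyl group.

And what has to be broken? Nothing, as drawn: N9-N1, N1-N7 and C2-C5 all stay as bonds between the same atoms, and each of them is a ring bond in the product.

What is new there is a triazole, a ring of five atoms, three nitrogens and two carbons, with the formal charges of the azide gone. N9 still bears the trimethylsilyl group, C2 its hydrogen and C5 its methoxymethyl group.

Both barriers are electronic energies in the gas phase, counted from the separated molecules, on geometries from B3LYP-D3(BJ)/def2-SVP. The barrier of this step: 23.0 kcal/mol at M06-2X/def2-TZVP; 20.4 kcal/mol at ωB97M-V/def2-TZVP; the move, -2.6 kcal/mol. Its class, 125 steps computed alike, has a median of -2.7 kcal/mol for that change, with eight of ten from -3.2 kcal/mol to -2.3 kcal/mol: this step lies inside that span. The barrier at M06-2X/def2-TZVP with the class's median added came within 0.5 kcal/mol of the barrier at ωB97M-V/def2-TZVP in eight of ten or more of these steps: allow for as much on a next step of the class. This step's own sum, 20.3 kcal/mol, misses its barrier at ωB97M-V/def2-TZVP by 0.1 kcal/mol: within the allowance.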